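The ring in which the bonds change is a ring of six reacting atoms at the transition state, boat in shape, and the reaction that passes through it is drawn as `N#Cc1cccc([C@H:6]([O:8][CH:9]=[CH2:5])[CH:7]=[CH2:1])c1>>N#Cc1cccc(/[CH:6]=[CH:7]/[CH2:1][CH2:5][CH:9]=[O:8])c1`. On the left stands an open chain of atoms on a benzene ring. C6 is a stereocentre: it carries one hydrogen, the benzene ring, O8 and C7. The cyano group stands meta to C6 on that ring, and no bond at it changes. From C6 the chain runs in two directions. One way, C7 is double-bonded to C1, a methylene end. The other way, O8 links C6 to C9, and C9 is double-bonded to C5, again a methylene end. Read from end to end, the reacting atoms are C1, C7, C6, O8, C9 and C5. The right side shows what has to happen to them. C1 and C5 are bonded to each other there, so the two methylene ends have met and C1-C5 forms. O8 has left C6, so O8-C6 breaks. O8 is now the oxygen of an aldehyde at C9, and C6 and C7 carry a new double bond, drawn trans, that stands on the benzene ring. The stereocentre at C6 is gone. Each drawn side has the benzene ring as its one ring. The question left for this step is the height of its barrier.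

Each number in a solvent rests on single points at the gas-phase geometries, in electronic energy at B3LYP-D3(BJ)/def2-SVP, and is set against the gas phase; the barrier is counted from the minimum at the reactant end of the path; up to 0.5 kcal/mol counts as about the same. For this step the calculation finds a barrier of 26.9 kcal/mol in the gas phase. In the conductor-like model acetonitrile lowers the barrier by 1.9 kcal/mol and toluene lowers it by 1.0 kcal/mol. In SMD acetonitrile lowers the barrier by 1.8 kcal/mol and toluene lowers it by 1.2 kcal/mol. For each solvent the two continuum models, the conductor-like one and SMD, give barriers within 0.5 kcal/mol of each other. By charge is meant the IAO charge. The labelled atoms are, as drawn, the vinyl carbons C5 and C9, the oxygen O8, the ring-bearing carbon C6 and the alkene carbons C7 and C1; at them C1-C5 forms, O8-C6 breaks, C9-O8 and C6-C7 each rise to a double bond, and C5-C9 and C7-C1 each drop to a single bond. The labelled atoms bear about as much charge, whatever its sign, at the transition state as at the reactant end of the path. In every 100 steps computed alike whose labelled atoms bear about as much charge, signs aside, at the transition state, acetonitrile in the conductor-like model lowers the barrier in 51, raises it in 16 and leaves it about the same in 33: this step belongs to the 51 with the lower barrier; in SMD acetonitrile lowers this step's barrier.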